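Take nothing on trust and begin with what is drawn: `C[C@:2]1([CH:3]=O)[CH:6]=[CH:7][CH:8]=[C:1]1C(=O)C(F)(F)F>>C[C:2]1=[CH:6][CH:7]=[CH:8][C@@:1]1(C(=O)C(F)(F)F)[CH:3]=O`. The ring has five members. C2 is its saturated carbon, and it carries a methyl group and a formyl group whose carbon is C3. Its neighbour C1 carries the trifluoroacetyl group and is doubly bonded to C8. The other ring double bond is C7-C6. In the drawing C3-C2 breaks and C3-C1 forms. C2-C6 rises to a double bond, and so does C8-C7. C1-C8 drops to a single bond, and so does C7-C6. The step drawn here, read from left to right, is a [1,5]-sigmatropic shift of an acyl group around a cyclopentadiene ring.

From these structures one would expect the carbonyl of the migrating formyl group to accept electron density from the ring during the bridging, and that should ease the shift. After the shift C1 would bear both carbonyl groups on one saturated centre, and the conjugation of the trifluoroacetyl group with the diene would be lost. The forecaster concluded that the step would be uphill, with a transition state lying late and resembling the product. It pictured one concerted migration through a single transition state, with C3 bridging C2 and C1. The forecaster reasoned that the two bonds would change together in one stage, with no resolvable intermediate.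

Now the calculation, and its terms need stating. In what follows, the level is B3LYP-D3(BJ)/def2-SVP in the gas phase and the energies are given in electronic energy, unless something else is named; a barrier is counted from the minimum at the reactant end of the path. Bond orders are Wiberg bond orders in the IAO basis and charges are IAO charges.

What are the distances from C3 to C1 and to C2 on the way up? At 26% of the stretch of the path in which the bonds change the electronic energy at B3LYP-D3(BJ)/def2-SVP in the gas phase is 7.2 kcal/mol above the minimum at the reactant end of the path, with C3-C1 at 2.19 Å (bond order 0.11), C3-C2 at 1.63 Å (0.79). As to the number of stages, the blind forecast that the path would run in one stage holds: along the path the bonds change in one stage.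

Do C3-C1 and C3-C2 change together or one after the other? The forecast that the two bonds would change together along the path is left without a verdict here.

How high is the climb? The calculation puts it at a barrier of 16.5 kcal/mol in electronic energy above the minimum at the reactant end of the path at ωB97M-V/def2-TZVP//B3LYP-D3(BJ)/def2-SVP in the gas phase. On the path itself the figure is a barrier of 16.3 kcal/mol in electronic energy above the minimum at the reactant end of the path at B3LYP-D3(BJ)/def2-SVP in the gas phase. The blind forecast of 27.0 kcal/mol for the barrier in electronic energy above the minimum at the reactant end of the path at B3LYP-D3(BJ)/def2-SVP in the gas phase was 10.7 kcal/mol too high.

Where does the transition state lie? The transition state lies at 55% of the stretch of the path in which the bonds change. The blind forecast that the transition state would be late does not hold: the two forming and breaking bonds have made 55% of their change in bond order at the transition state, on average: by that measure (under 40% early, over 60% late) it is central; where it lies on the way, in per cent of the stretch, is another measure.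

How do C3-C1 and C3-C2 stand at that saddle point? At 55% of the stretch of the path in which the bonds change the electronic energy at B3LYP-D3(BJ)/def2-SVP in the gas phase is 16.3 kcal/mol above the minimum at the reactant end of the path, with C3-C1 at 1.90 Å (bond order 0.42), C3-C2 at 1.96 Å (0.36).

At 55% of that stretch the path is not yet at its end: the energy there lies 10.0 kcal/mol above the minimum at the product end of the path. The calculation gives a reaction energy of 6.3 kcal/mol in electronic energy between the minima at the two ends of the path at B3LYP-D3(BJ)/def2-SVP in the gas phase.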